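Question: which bonds change in this step, and what barrier does it have in each of two kinds of calculation, set beside the other steps of its class? In `COC(=O)c1ccc([C:8]#[CH:1])cc1.C[S:2][OH:5]>>COC(=O)c1ccc([C:8](=[CH2:1])[S@@:2](C)=[O:5])cc1`, the left-hand molecule is an aryl alkyne: C1 is the terminal carbon and bears one hydrogen, and C8, at the other end of the triple bond, sits directly on a benzene ring with a methyl ester group in the para position. The right-hand molecule is the sulfenic acid, in which S2 carries a methyl group and O5, and O5 carries H5. As drawn, from left to right, this step is a syn addition of a sulfenic acid to an alkyne over five centres, giving the vinyl sulfoxide.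

Two bonds form and one breaks. C1-H5 forms and C8-S2 forms, while O5-H5 breaks in the same step. C1-C8, drawn triple in the alkyne, is drawn double in the product. The bond from sulfur to O5, drawn single in the acid, is drawn double in the product. What is new in the product sits at three atoms: C1 is now a methylene end carrying the former H5 beside its original hydrogen, C8 now carries S2 beside the aryl ring, and S2 is now a stereocentre of the sulfoxide, drawn with one configuration and bearing the methyl group, C8 and O5.

Both barriers are electronic energies in the gas phase, counted from the separated molecules, on geometries from B3LYP-D3(BJ)/def2-SVP. -7.3 kcal/mol: by so much this step's barrier moves from B3LYP/def2-SVP, 13.4 kcal/mol, to B3LYP-D3(BJ)/def2-SVP, 6.1 kcal/mol. Computed alike, 338 steps of its class show a median move of -6.4 kcal/mol; eight of ten moves range from -9.1 kcal/mol to -5.1 kcal/mol: this step lies inside that span. The class's median added to the barrier at B3LYP/def2-SVP estimates the barrier at B3LYP-D3(BJ)/def2-SVP for a next step computed alike, 2.7 kcal/mol being the allowance: it held in eight of ten or more of these steps. By themselves this step's two barriers differ by 7.3 kcal/mol; after the median is added the sum, 7.0 kcal/mol, stands 0.9 kcal/mol away, within the allowance. This step belongs to the 338 steps counted.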